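I look at the drawn reactant before anything else: `N[CH:6]([CH:9]=[O:10])[CH:8](N)[CH3:5]`. C6 carries an amino group and the aldehyde carbon C9, which is double-bonded to O10. Next to it, C8 carries the other amino group and the methyl carbon C5, and H5 is one of the methyl hydrogens. That is all I need for the fork.

Channel 1 is `N[CH:6]([CH:9]=[O:10])[CH:8](N)[CH3:5]>>N/[CH:6]=[CH:9]\[OH:10].N[CH:8]=[CH2:5]`. I list the changes. O10-H5 forms. C5-H5 breaks. C6-C8 breaks. Between the drawn structures C8-C5 rises to a double bond, C6-C9 rises to a double bond, and C9-O10 drops to a single bond. The reacting atoms H5, C5, C8, C6, C9 and O10 make a ring of six atoms at the transition state. The products are `N/C=C\O` and `C=CN`.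

Channel 2 is `C[CH:8]([NH2:3])[CH:6](N)[CH:9]=O>>C/[CH:8]=[CH:6]/N.O=[CH:9][NH2:3]`. Here the amino nitrogen on C8 is N3. N3-C9 forms. C6-C9 breaks. C8-N3 breaks. C6-C8 rises to a double bond. The reacting atoms N3, C8, C6 and C9 make a ring of four atoms at the transition state. The products are `C/C=C/N` and `NC=O`.

What would one say from the structures alone? The forecaster reasoned that the six-membered ring of channel 1 would be roomy and would let the electrons move in a closed loop. It thought that the amino group on C8 should help, because its lone pair could begin to delocalise into the new double bond. The forecaster judged that the four-membered ring of channel 2 would force poor overlap, and it thought that the stable products would do little for such a transition state. The forecaster expected that channel 1 would have the lower barrier by a wide margin.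

I fix my conventions: what follows is electronic energy at B3LYP-D3/TZVP in the gas phase wherever nothing else is named, with each barrier counted from the reactant as the data set optimised it on its own. The energies are the RGD1 data set's own, at B3LYP-D3/TZVP; the set assigned each saddle point to its reaction with a trained classifier and reports no path followed from any of them at a DFT level; bond orders and charges are ours, at B3LYP-D3(BJ)/def2-SVP on the data set's geometries. On which channel has which barrier, the blind forecast that channel 1 would have the lower barrier holds: the barrier in electronic energy at B3LYP-D3/TZVP in the gas phase (above the reactant as the data set optimised it on its own) on channel 1, 36.0 kcal/mol, is lower than that on channel 2, 54.6 kcal/mol. As for the size of the difference: the blind forecast of 20.0 kcal/mol for the gap by which channel 1 would lie below the other, both barriers taken in electronic energy at B3LYP-D3/TZVP in the gas phase (above the reactant as the data set optimised it on its own), came out 1.4 kcal/mol too large, which counts as a hit.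

Now I go to the saddle points one at a time. One more convention: by bond order is meant the Wiberg bond order in the IAO basis, by charge the IAO charge, at B3LYP-D3(BJ)/def2-SVP on the data set's geometries.

I take channel 1. The optimised structure has O10-H5 at 1.42 Å and C5-H5 at 1.24 Å and C6-C8 at 3.02 Å at the transition state of channel 1. I set the carbon-carbon bond against each bond to hydrogen: C6-C8 is further along than O10-H5 at the transition state of channel 1, and at the transition state of channel 1, C6-C8 is further along than C5-H5. I note the two atoms that H5 sits between: there is C5 with a charge of -0.44 e at the transition state of channel 1, beside O10 with a charge of -0.56 e.

I take channel 2. In the four-atom ring the calculation finds N3-C9 at 1.55 Å and C6-C9 at 1.80 Å and C8-N3 at 2.02 Å at the transition state of channel 2. C6-C9 is the bond I compare with the other two: N3-C9 is further along than C6-C9 at the transition state of channel 2, and at the transition state of channel 2, C6-C9 is less advanced than C8-N3. The two atoms of the new bond show N3 with a charge of -0.48 e at the transition state of channel 2 and C9 with a charge of 0.26 e.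

Where do both saddle points sit between their two sides? By the computed bond changes, the transition state is central in both channels.

Next the two product sides. The reaction energy in electronic energy at B3LYP-D3/TZVP in the gas phase (between the molecules of the two sides, each as the data set optimised it on its own) on channel 2, -1.6 kcal/mol, is lower than that on channel 1, 27.6 kcal/mol.

I commit to the verdict on the barriers: channel 1 has the lower barrier of the two channels told here. The gap I write down is this: the barrier in electronic energy at B3LYP-D3/TZVP in the gas phase (above the reactant as the data set optimised it on its own) of channel 2 lies 18.6 kcal/mol above that of channel 1.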